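Which bonds, named by their atom labels, have to be broken and made in `C[C@@H:7]1[N:6]=[N:3][CH2:9][CH:1]=[C:8]1C1CC1>>C/[CH:7]=[C:8](/C1CC1)[CH:1]=[CH2:9].[N:6]#[N:3]`?

The step drawn here, read from left to right, is a retro-Diels-Alder loss of dinitrogen from a 3,6-dihydropyridazine to a diene.

C7-N6 and C9-N3 break, which takes N6 off C7 and N3 off C9. No two atoms that stand unbonded on the reactant side are joined on the product side. The new bonds of the drawing lie between atoms that are already neighbours: C7-C8 rises to a double bond, C1-C9 rises to a double bond, C8-C1 drops to a single bond, and N3-N6 rises to a triple bond.

The reactant side is one molecule, a six-membered ring of four carbon atoms and two nitrogen atoms, with a double bond between the nitrogens and a second double bond between two of the carbons. The product side is two molecules: dinitrogen, made of N6 and N3, and an open-chain diene whose carbon backbone runs C7, C8, C1, C9.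

C7 carries a methyl group and one hydrogen and is a stereocentre as drawn; in the diene it is a doubly bonded carbon, with the methyl group trans to the cyclopropyl group across C7-C8. C8 bears that cyclopropyl group. C1 carries one hydrogen, and C9 is a ring methylene that becomes the methylene end of the diene.

Both reaction energies are differences between the separate, relaxed molecules of the two sides, product side less reactant side; in this class one molecule becomes two; the level is B3LYP-D3(BJ)/def2-SVP in the gas phase, for geometries and harmonic frequencies too; 298.15 K, every species an ideal gas at 1 atm.

The correction of this step is -15.1 kcal/mol: its reaction energy is -30.0 kcal/mol in electronic energy and -45.1 kcal/mol in free energy.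

One molecule ends as two, so vibration has turned into free motion: the entropy term alone comes to -12.9 kcal/mol; the remaining -2.2 kcal/mol of the correction comes from zero-point energy and thermal enthalpy.

For the 8,144 computed steps of whatever class in which one molecule becomes two, the largest with 24 non-hydrogen atoms, the median correction is -15.1 kcal/mol, four in five from -17.1 kcal/mol to -13.3 kcal/mol; for a similar step of a class not counted here: take 15.1 kcal/mol off its electronic reaction energy; margin 2.0 kcal/mol. That margin comes from the steps counted, most of which lose a small molecule, and does not hold for every class: many steps that split a molecule take off about 18 kcal/mol.

-14.8 kcal/mol is the median correction of 345 counted steps of this one class; four in five of them lie from -15.4 kcal/mol to -14.1 kcal/mol; this step lies inside that range.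

For a further step of the class: take 14.8 kcal/mol off its electronic reaction energy to obtain the one in free energy; margin 0.7 kcal/mol, that range's farthest reach from its median; it is the correction's spread that the margin measures: how accurate the reaction energy is at this level is another matter.

For this step the coarser estimate, -45.1 kcal/mol, meets the computed value to the tenth.

The class's rule on this step: -30.0 kcal/mol less 14.8 kcal/mol gives -44.8 kcal/mol, 0.3 kcal/mol from the computed -45.1 kcal/mol, inside the class's margin of 0.7 kcal/mol; on this step the rule by the count of molecules is the closer of the two.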